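What could the forecaster see, and what could it not? It had the view you have now: the structures, the bonds that change, the level, the medium and the question asked. It saw no number of the calculation. Here is the drawing: `c1cc[n:1]cc1.O=[N+]([O-])c1ccc([CH2:7][Cl:4])cc1>>O=[N+]([O-])c1ccc([CH2:7][n+:1]2ccccc2)cc1.[Cl-:4]`. As drawn, from left to right, this step is a Menshutkin-type alkylation of an azine at nitrogen by an alkyl halide. Partner A is `c1cc[n:1]cc1`, which bears N1, and partner B is `O=[N+]([O-])c1ccc([CH2:7][Cl:4])cc1`, which bears Cl4 and C7.

Read the drawing with me. N1 sits in the ring of partner A. C7 is a methylene carbon on the ring of partner B, Cl4 is bonded to C7, and a nitro group stands on the ring carbon opposite. The N1-C7 bond forms and the C7-Cl4 bond breaks. The products are a cation with N1 in its ring and a chloride ion.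

What should such a drawing tell you about the barrier? The forecaster reasoned that the ring on C7 should spread the partial positive charge arriving at that carbon. It expected the nitro group to weaken that help slightly and to raise the barrier a little. It thought partner A a nucleophile of intermediate strength. From these three points the forecaster inferred a figure for the barrier.

And the shape of the transition state? The forecaster reasoned that C7-Cl4 would be clearly stretched and that N1-C7 would be well engaged. It guessed a length for each of the two bonds. The forecaster judged the stretch of the one and the excess of the other to be roughly balanced. It concluded that the transition state would be central.

Now open the calculation. How many stages does the path have? Along the path the bonds change in one stage.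

Take the bond that breaks. The path starts from a C7-Cl4 distance of 1.84 Å at the reactant end of the path. The optimised structure then has a C7-Cl4 distance of 2.31 Å at the transition state. The forecast of 2.40 Å for C7-Cl4 was 0.09 Å too long, which counts as a hit.

Now turn to the bond that forms. The path ends with an N1-C7 distance of 1.49 Å at the product end of the path. The saddle of the path, in turn, shows an N1-C7 distance of 2.22 Å at the transition state. The forecast of 2.10 Å for N1-C7 was 0.12 Å too short, which counts as a hit.

Next comes a second ruler, and you need its definition: by bond order is meant the Wiberg bond order in the IAO basis, by charge the IAO charge, at B3LYP-D3(BJ)/ma-def2-SVP (with p functions on hydrogen). With that ruler in hand, you read a bond order of 0.27 for N1-C7 at the transition state and a bond order of 0.47 for C7-Cl4. How far along the way is that? N1-C7 has covered 29% of the way to its product bond order, and C7-Cl4 has covered 50% of the way to its product bond order. The two forming and breaking bonds have made 40% of their change in bond order on average. The blind forecast that the transition state would be central does not hold: the transition state is early.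

What about the charges? Look at the atom that leaves: the ledger opens with a charge of -0.17 e on Cl4 at the reactant end of the path and then shows a charge of -0.60 e on Cl4 at the transition state. On the nitrogen, the same two points give a charge of -0.33 e on N1 at the reactant end of the path and then a charge of -0.19 e on N1 at the transition state. Now count whole molecules: partner A has given up 0.25 e of charge at the transition state, and partner B has taken up 0.25 e of charge at the transition state. Which pairing of HOMO and LUMO lies closer? The gap from the HOMO of partner B to the LUMO of partner A at B3LYP-D3(BJ)/ma-def2-SVP (with p functions on hydrogen), 6.6 eV, is larger than the gap from the HOMO of partner A to the LUMO of partner B at B3LYP-D3(BJ)/ma-def2-SVP (with p functions on hydrogen), 4.2 eV.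

Now we come to the energies. The level is B3LYP-D3(BJ)/def2-TZVP//B3LYP-D3(BJ)/ma-def2-SVP (with p functions on hydrogen) in a conductor-like polarizable continuum model of acetonitrile and the energies are given in electronic energy, unless something else is named; a barrier is counted from the complex of the two partners; the geometries were optimised in that medium too. Where does the step finish? Across the whole step you have a reaction energy in electronic energy between the minima at the two ends of the path at B3LYP-D3(BJ)/def2-TZVP//B3LYP-D3(BJ)/ma-def2-SVP (with p functions on hydrogen) in a conductor-like polarizable continuum model of acetonitrile that comes to -13.9 kcal/mol.

Which partner pays for reaching the transition-state shape? The electronic distortion energy of partner A at B3LYP-D3(BJ)/ma-def2-SVP (with p functions on hydrogen) in a conductor-like polarizable continuum model of acetonitrile, 0.3 kcal/mol, is smaller than that of partner B, 16.5 kcal/mol. What comes of the interaction between them? The 0.3 kcal/mol of electronic energy to distort partner A, the 16.5 kcal/mol of electronic energy to distort partner B and the electronic interaction energy of -9.7 kcal/mol between them add up to the barrier of 7.1 kcal/mol in electronic energy above the separated molecules at B3LYP-D3(BJ)/ma-def2-SVP (with p functions on hydrogen) in a conductor-like polarizable continuum model of acetonitrile.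

Now go to the other starting point, the complex of the two partners. From there the calculation arrives at a barrier of 15.5 kcal/mol in electronic energy above the complex of the two partners at B3LYP-D3(BJ)/def2-TZVP//B3LYP-D3(BJ)/ma-def2-SVP (with p functions on hydrogen) in a conductor-like polarizable continuum model of acetonitrile. The blind forecast of 21.0 kcal/mol for the barrier in electronic energy above the complex of the two partners at B3LYP-D3(BJ)/def2-TZVP//B3LYP-D3(BJ)/ma-def2-SVP (with p functions on hydrogen) in a conductor-like polarizable continuum model of acetonitrile was 5.5 kcal/mol too high.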